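`CN(C)C(=O)[C@@:7](C)([CH3:6])[Se@@:1](C)=[O:2]`

Which bonds have to be made and which broken here: H6-O2, H6-C6, C7-Se1? You read that off the reaction as drawn: `CN(C)C(=O)[C@@:7](C)([CH3:6])[Se@@:1](C)=[O:2]>>CN(C)C(=O)[C:7](C)=[CH2:6].C[Se:1][OH:2]`. As drawn, from left to right, this step is a selenoxide syn elimination.

Start with the one molecule on the left. What is it? At its reacting end stands Se1, which carries a methyl group and O2, drawn with a double bond to O2, and which is joined to C7. No atom in the molecule bears a formal charge as drawn. What does C7 carry? It has four neighbours: Se1, C6, a second methyl group and the carbonyl carbon of a dimethylamide group. C7 itself bears no hydrogen. Where does the hydrogen come from, then? C6 is a methyl carbon, and H6 is one of its three hydrogens. Two methyl groups stand on C7, and the labels pick out C6 as the one that gives up H6. The carbonyl group and the two methyl groups on nitrogen carry no labels.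

Which atom takes up H6? You find it on selenium: O2. One bond forms, H6-O2. Two bonds break, H6-C6 and C7-Se1. C6-C7 rises to a double bond, and Se1-O2 drops to a single bond.

What is new on the right? Two molecules stand there. One is an alkene: C6 is now a methylene end, and C7 bears the methyl group and the dimethylamide carbonyl group. In the other, Se1 bears its methyl group and O2, and O2 bears the former H6.

Electronic energies in the gas phase, barriers from the reactant at its lowest located minimum; both levels on geometries from B3LYP-D3(BJ)/def2-SVP. The barrier of this step: 20.0 kcal/mol at B3LYP-D3(BJ)/def2-SVP; 27.4 kcal/mol at ωB97M-V/def2-TZVP; the move, +7.4 kcal/mol. That move has a median of +7.7 kcal/mol in its class (57 steps computed alike) and runs from +6.2 kcal/mol to +8.8 kcal/mol in eight of ten: this step lies inside that span. In eight of ten or more of these steps the class's median, added to the barrier at B3LYP-D3(BJ)/def2-SVP, gave the barrier at ωB97M-V/def2-TZVP to within 1.5 kcal/mol: on a next step of the class computed alike allow for that much. On this step itself 20.0 kcal/mol with the median added gives 27.7 kcal/mol, 0.3 kcal/mol from the 27.4 kcal/mol at ωB97M-V/def2-TZVP: within that allowance; with nothing added the two barriers lie 7.4 kcal/mol apart; this step is one of the 57 steps counted.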